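How high is the barrier for this step at a copper centre? The answer starts from the drawing, which runs from a copper hydride holding an alkene to a copper alkyl: `[CuH:1]<-1(<-[C]2N(C(C)=C(N2C)C)C)<-[CH2:3]=[CH:2]1[C@H](C1C(=O)C=CC(=O)C=1)c1ccccc1>>[Cu:1](<-[C]1N(C)C(C)=C(C)N1C)[CH2:3][CH2:2][C@H](C1=CC(=O)C=CC1=O)c1ccccc1`. What happens here is the shift of a hydride from copper to the inner carbon of a bound alkene. Reading the left side first, in the starting complex Cu1 bears a tetramethyl imidazolylidene carbene. The carbene carbon sits between the two nitrogens of a five-membered ring, and the drawing carries this ligand unchanged from start to end. Two further partners share the metal at the start: H1, the hydride, and the alkene C2-C3, held side-on. C3 is the end carbon of that alkene, a methylene group, and C2 is the inner carbon. C2 carries a stereocentre bearing a phenyl group and a six-membered ring with two ketone groups, and that stereocentre keeps its drawn configuration. On the right side, Cu1 sits on C3 as an alkyl, and C2 has become a methylene group. As the drawing has it, C2-H1 forms while Cu1-H1 and Cu1-C2 break. The source of the energies and structures is OrbMol v2, a neural network potential; it was trained to reproduce ωB97M-V/def2-TZVPD, and a small network, taught at that level on copper hydride insertions that leave copper on the inner carbon and on like steps at other metals, but on none that leave copper on the end carbon, corrected both geometries and energies. The drawing leaves some questions open. Which carbon takes the hydride? The drawing fixed the direction of addition, the calculation did not choose it, and the direction with Cu1 on C2 is not covered here. Does another group of the molecule compete for H1? Whether the hydride would take another group of the molecule first was not examined. Which spin state applies? The complex was treated as a singlet throughout. Turn now to the shape at the three points, beginning with the bond being made. C2-H1 stands at 1.58 Å in the transition structure. Cu1-H1 is 1.57 Å in the reactant form and 1.63 Å in the transition structure. In the reactant form Cu1-C2 is 2.03 Å, at the transition state 2.04 Å. Within the alkene, C2-C3 passes from 1.38 Å in the reactant form to 1.44 Å in the transition state. Bond lengths at the end are left out, as too few were checked. Last come the energies. The zero is the starting form, with gas-phase electronic energy. The step carries a barrier of 13.8 kcal/mol. The barrier is that of one initial conformer. The end lies 21.3 kcal/mol below the start, and the product form faces an activation barrier of 35.1 kcal/mol for the way back. Zero-point energy is left out of the electronic energies, while a hydrogen moves in this step.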